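`COC(=O)C[C:5]#[N+:3][S-:7].C[CH:1]=[CH2:8]>>COC(=O)C[C:5]1=[N:3][S:7][C@H:1](C)[CH2:8]1`

`COC(=O)C[C:5]#[N+:3][S-:7].COC(=O)O[CH:1]=[CH2:8]>>COC(=O)C[C:5]1=[N:3][S:7][C@@H:1](OC(=O)OC)[CH2:8]1`

One class holds both reactions shown: taken from left to right as drawn, either one is a 1,3-dipolar cycloaddition of a nitrile sulfide to an alkene.

The single change between the two structures lies on C1: the methyl member bears a methyl group on that atom, the methoxycarbonyloxy member a methoxycarbonyloxy group, joined to C1 through an oxygen atom. On the left-hand side of each reaction stand two separate molecules. One is the nitrile sulfide, in which C5 is triple-bonded to N3 and N3 is bonded to S7, with a formal positive charge on N3 and a formal negative charge on S7; a methylene group links C5 to the ester group. The other is the alkene, with its double bond between C1 and C8, where C8 is a methylene end. On the right-hand side stands one molecule, with a five-membered ring of C5, N3, S7, C1 and C8 and no formal charges. In both members, two bonds form: C5-C8 joins the nitrile carbon to the methylene end of the alkene, and S7-C1 joins the sulfur to the alkene carbon that bears the changed group. C8-C1 drops to a single bond, and C5-N3, triple on the left-hand side, is drawn double on the right-hand side. The changed group sits directly on C1 on each side, on an atom whose bonds change: a carbon of the double bond on the left-hand side, and on the right-hand side the ring carbon bonded to S7 and C8.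

The level B3LYP-D3(BJ)/def2-SVP and the gas phase are common to the four reaction energies; lower means more negative or less positive, and a lower member is named only where the two differ by more than 1.0 kcal/mol; a reaction energy is, for both members, the difference between the separate, relaxed molecules of the two sides, left-hand side subtracted from right-hand side; the same structures, optimised at B3LYP-D3(BJ)/def2-SVP, are used for both kinds of energy, and the harmonic frequencies come from that level; in the free energies the temperature is 298.15 K and each molecule is an ideal gas at 1 atm; two molecules end as one in both reactions: translation and rotation are given up for vibration, a loss of entropy that the free energy counts and the electronic energy does not.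

The reaction energies in electronic energy are -49.0 kcal/mol (the methyl member) and -49.5 kcal/mol (the methoxycarbonyloxy member); the two differ by 0.5 kcal/mol: too close to call.

Taken in free energy, the reaction energy is -30.8 kcal/mol in the methyl member's case and -29.6 kcal/mol in the methoxycarbonyloxy member's: the methyl member is lower in reaction energy by 1.2 kcal/mol.

The difference, the methoxycarbonyloxy member's reaction energy less the methyl member's, is itself a reaction energy: that of a formal exchange, the methoxycarbonyloxy member's reaction run forwards and the methyl member's run backwards.

On going from electronic energy to free energy the reaction energy of the methyl member shifts by +18.2 kcal/mol, the one of the methoxycarbonyloxy member by +19.9 kcal/mol; the difference was -0.5 kcal/mol and becomes +1.2 kcal/mol: a change of 1.7 kcal/mol.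

In this class, where 1,131 pairs of 621 reactions are counted, one reaction energy shifts by 17.4 kcal/mol and a pair's difference by 0.7 kcal/mol (median sizes); in eight pairs out of ten the difference changes by 1.4 kcal/mol at most; a lower member can be named in electronic energy in 879 pairs: in free energy the same member is lower in 802, the other in none, and the call is too close in 77; this pair is one of the pairs counted for the class.

If a pair is a new one of this class, carry the difference in electronic energy over unchanged; eight times out of ten the difference in free energy lies within 1.4 kcal/mol of that; of the 879 ranked pairs the ranking survives in 802; single reaction energies are shifted at least twice as much, 17.4 kcal/mol against 0.7 kcal/mol in the median; whether the harmonic treatment is right in itself, these counts do not say.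

In this pair the difference changes by 1.7 kcal/mol, outside the rule's 1.4 kcal/mol; the call is too close in electronic energy; in free energy the lower reaction energy belongs to the methyl member.

How often such an estimate holds was counted on some computed cases of the class; for further cases it may hold less often.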